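The step as drawn puts its groups directly on the reacting atoms: `CC/[CH:7]=[N+:4](/C)[O-:1].FC(F)(F)[CH:3]=[CH2:2]>>CC[C@@H:7]1[N:4](C)[O:1][C@H:3](C(F)(F)F)[CH2:2]1`. C7 carries an ethyl group and a hydrogen, and it is doubly bonded to N4, which carries a methyl group and O1. N4 bears the formal positive charge and O1 the formal negative charge. On the other molecule, C3 bears the trifluoromethyl group, and C2 is a methylene end. As drawn, from left to right, this step is a 1,3-dipolar cycloaddition of a nitrone to an alkene. Two bonds form, C7-C2 and O1-C3. C7-N4 drops to a single bond, and C2-C3 drops to a single bond. In the product, C7 keeps its ethyl group and C3 keeps the trifluoromethyl group, with C2 as the methylene between them. At the saddle point the reacting atoms form a ring of five atoms, and the shape is exo.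

That saddle point and the minima on both sides were optimised at B3LYP-D3(BJ)/def2-SVP; each other level here is a single point on those same geometries. How high is the barrier at the level of the geometry, what is the reaction energy there, and what does each other level give for these two quantities?

Throughout, energies are given in electronic energy at B3LYP-D3(BJ)/def2-SVP in the gas phase and a barrier is counted from the separated molecules, unless something else is named. The calculation arrives at a barrier that comes to 5.7 kcal/mol in electronic energy above the separated molecules at B3LYP-D3(BJ)/def2-SVP in the gas phase. Between the two sides of the step lies a -31.5 kcal/mol reaction energy in electronic energy between the separate, relaxed molecules of the two sides at B3LYP-D3(BJ)/def2-SVP in the gas phase.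

Next come the two levels that keep the name of the geometry's functional and change the basis set. One of them yields a barrier that comes to 5.2 kcal/mol in electronic energy above the separated molecules at B3LYP-D3(BJ)/6-31G(d)//B3LYP-D3(BJ)/def2-SVP in the gas phase. Beside it stands a -33.3 kcal/mol reaction energy in electronic energy between the separate, relaxed molecules of the two sides at B3LYP-D3(BJ)/6-31G(d)//B3LYP-D3(BJ)/def2-SVP in the gas phase. With B3LYP-D3(BJ)/def2-SVP as the reference, B3LYP-D3(BJ)/6-31G(d)//B3LYP-D3(BJ)/def2-SVP moves the barrier, counted from the separated molecules, by no more than 0.5 kcal/mol, in electronic energy in the gas phase: the two values count as about the same. The other basis set brings a barrier that comes to 11.9 kcal/mol in electronic energy above the separated molecules at B3LYP-D3(BJ)/def2-TZVP//B3LYP-D3(BJ)/def2-SVP in the gas phase. The two sides are then separated by a -23.1 kcal/mol reaction energy in electronic energy between the separate, relaxed molecules of the two sides at B3LYP-D3(BJ)/def2-TZVP//B3LYP-D3(BJ)/def2-SVP in the gas phase. With B3LYP-D3(BJ)/def2-SVP as the reference, B3LYP-D3(BJ)/def2-TZVP//B3LYP-D3(BJ)/def2-SVP gives a barrier, counted from the separated molecules, that is 6.2 kcal/mol higher, in electronic energy in the gas phase.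

Two further levels change the functional and use the basis set just named. What do they give? One answer is a barrier that comes to 12.6 kcal/mol in electronic energy above the separated molecules at M06-2X/def2-TZVP//B3LYP-D3(BJ)/def2-SVP in the gas phase. With it comes a -32.9 kcal/mol reaction energy in electronic energy between the separate, relaxed molecules of the two sides at M06-2X/def2-TZVP//B3LYP-D3(BJ)/def2-SVP in the gas phase. With B3LYP-D3(BJ)/def2-SVP as the reference, M06-2X/def2-TZVP//B3LYP-D3(BJ)/def2-SVP gives a barrier, counted from the separated molecules, that is 6.9 kcal/mol higher, in electronic energy in the gas phase. The remaining level has a barrier that comes to 13.8 kcal/mol in electronic energy above the separated molecules at ωB97X-D/def2-TZVP//B3LYP-D3(BJ)/def2-SVP in the gas phase. For the two sides of the step it has a -31.0 kcal/mol reaction energy in electronic energy between the separate, relaxed molecules of the two sides at ωB97X-D/def2-TZVP//B3LYP-D3(BJ)/def2-SVP in the gas phase. With B3LYP-D3(BJ)/def2-SVP as the reference, ωB97X-D/def2-TZVP//B3LYP-D3(BJ)/def2-SVP gives a barrier, counted from the separated molecules, that is 8.1 kcal/mol higher, in electronic energy in the gas phase.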